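Question: in the step `[CH:5]#[N+:4][CH2-:3].C/[N:2]=[CH:1]/CCC#N>>C[N:2]1[CH2:3][N:4]=[CH:5][C@@H:1]1CCC#N`, which bonds change between the labelled atoms, and how high is its barrier?

In the imine `C/[N:2]=[CH:1]/CCC#N`, N2 bears a methyl group, and C1 bears one hydrogen and a chain of two methylene groups ending in a cyano group. In the nitrile ylide `[CH:5]#[N+:4][CH2-:3]`, C3 is a methylene end with a formal negative charge, N4 carries a formal positive charge, and C5 bears one hydrogen and is triply bonded to N4. As drawn, from left to right, this step is a 1,3-dipolar cycloaddition of a nitrile ylide to an imine.

Two bonds form, each joining one end of the ylide to one atom of the imine: C5-C1 is a new carbon-carbon bond and C3-N2 is a new carbon-nitrogen bond. C1-N2 drops to a single bond. The triple bond between C5 and N4 appears as a double bond in the product. The product `C[N:2]1[CH2:3][N:4]=[CH:5][C@@H:1]1CCC#N` contains a new five-membered ring, and the formal charges of the ylide are gone from it. C1 is now a stereocentre, N2 bears three single bonds, and C3 is a methylene group that joins N2 to N4.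

Measured from the separated molecules, the two barriers share one level, B3LYP-D3(BJ)/def2-SVP, which also gave geometries and harmonic frequencies; each gas counts as ideal, 1 atm, 298.15 K; in this class two molecules meet at the saddle point. A Gibbs free energy of activation adds to the electronic barrier the changes in zero-point energy, thermal enthalpy and, times minus the temperature, entropy. A correction of +13.4 kcal/mol leads from this step's barrier of 4.9 kcal/mol in electronic energy to 18.3 kcal/mol in free energy. By itself the entropy term is +12.3 kcal/mol: two molecules that moved freely are one unit at the saddle point, and that motion is now vibration. 30 steps counted for the class: a median correction of +13.4 kcal/mol, four in five between +12.9 kcal/mol and +14.8 kcal/mol; this step's correction lies inside that range. For a further step of the class: its electronic barrier plus 13.4 kcal/mol, margin 1.4 kcal/mol: enough in at least four of five counted steps. For this step the sum is 18.3 kcal/mol, the computed barrier 18.3 kcal/mol: a gap of 0.0 kcal/mol, inside the margin.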